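What sits on and next to the reacting atoms? Take the left side of the drawing, `c1ccc([N+:3](=[CH2:9])[O-:4])cc1` and `N#C/[CH:8]=[CH:7]/C#N`, and read the right side, `N#C[C@H:8]1[CH2:9][N:3](c2ccccc2)[O:4][C@@H:7]1C#N`, against it. As drawn, from left to right, this step is a 1,3-dipolar cycloaddition of a nitrone to an alkene.

Start with the nitrone. You find a phenyl group on N3, and N3 stands between the two reacting ends, C9 and O4. N3 has a formal positive charge, and O4 a formal negative charge. O4 carries nothing beyond its bond to N3. C9 is a methylene carbon, doubly bonded to N3.

Now the alkene. What does it carry? C8 has one cyano group and one hydrogen, and C7 has the same pair. The drawing places the two cyano groups trans across the C8-C7 double bond.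

What do you find on the right? One molecule, built on a ring of five atoms. Three of these come from the nitrone, C9, N3 and O4, and two from the alkene, C8 and C7.

Which bonds are new? C9-C8 forms, and O4-C7 forms. Which are gone? You can look for a link between two atoms that disappears, and the drawing has none. C9-N3 drops to a single bond, and C8-C7 drops to a single bond. The formal charges on N3 and O4 are absent from the product. C8 and C7 are stereocentres there, and the drawing gives each a definite configuration.

One set of geometries, optimised at B3LYP-D3(BJ)/def2-SVP, serves both levels; each reaction energy is taken between the separate, relaxed molecules of the two sides; the comparison is of electronic energies in the gas phase. This step's reaction energy reads -21.7 kcal/mol at B3LYP/def2-SVP and -29.5 kcal/mol at B3LYP-D3(BJ)/def2-SVP; that is a shift of -7.8 kcal/mol. For this class (482 counted steps), the same change of level shifts the reaction energy by -7.4 kcal/mol in the median, by -9.0 kcal/mol to -6.1 kcal/mol in eight of ten; this step is among those counted and lies inside that span. For a further step in this class, take 7.4 kcal/mol off the value at B3LYP/def2-SVP, and the result estimates its reaction energy at B3LYP-D3(BJ)/def2-SVP, give or take 1.6 kcal/mol, as far as that span reaches from the median; such a margin covers the move from one level to the other and says nothing of the error left at the second. Worked on this step, -21.7 kcal/mol less 7.4 kcal/mol makes -29.1 kcal/mol, where B3LYP-D3(BJ)/def2-SVP gives -29.5 kcal/mol; the difference, 0.4 kcal/mol, is inside the margin.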